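We begin with the groups that flank each axis, and we put up `n1c2cccn[c:6]2[n:5](-[c:4]2[cH:7]ccc3cccc[c:2]23)[c:3]1[S:8]C(C)(C)C(=O)OCC`, case A, where a naphthalene ring sits on N5 of an imidazopyridine core. Of the four atoms beside the axis of case A, C3 bears a sulfur substituent, C6 belongs to a fused ring, C2 belongs to a fused ring and C7 bears a hydrogen. Away from the axis, that sulfur carries a carbon with a pair of methyl groups and an ethyl ester. The step, each time, is a rotation around the bond linking two aromatic rings, through the flat form. Going through the plane brings C3 of case A past C7 and C6 past C2. A neural network potential named OrbMol v2 supplied structures and energies.

Beside it we draw `c1cc2n[c:12](/[CH:9]=C/C(=O)/C=C/c3ccc(OC)cc3)[c:16]([n:13]2cc1)-[c:15]1[c:14](ccc(OC)[cH:17]1)OC`, case B, where a dimethoxyphenyl ring sits on C16 of a different imidazopyridine core. Around C16-C15 of case B, C12 bears an alkene or imine carbon, N13 belongs to a fused ring, C14 bears a methoxy group and C17 bears a hydrogen. From C12 a chain runs through an alkene, a ketone and another alkene, and it ends at a para-methoxyphenyl ring. At the top of the barrier C12 of case B faces C17 and N13 faces C14. A turn about C9-C12 of case B comes with the motion.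

Our last drawing is `[cH:18]1ccc[c:22](OC)[c:19]1-[n:24]1[c:21]2[n:20]c(n(-c3c(C)cccc3C)c(c2s[c:23]1=S)=O)Nc1c(C)cccc1C`, case C, where a methoxyphenyl ring sits on N24 of a thiazole thione fused to a pyrimidinone. Next to the axis of case C, C21 belongs to a fused ring, C23 bears a sulfur substituent, C22 bears a methoxy group and C18 bears a hydrogen. The pyrimidinone ring carries a dimethylphenyl group on its nitrogen and a dimethylanilino group on its carbon. At the top of the barrier C21 of case C faces C18 and C23 faces C22. These molecules differ in more than the groups beside the axis.

How do the barriers rank? We go through the geometry first, taking each molecule in turn along the board. The angle between the two ring planes of case A reads 3° at the top of the barrier, against about 80° in the starting form and about 75° in the final form. Where C3 of case A passes C7, S8···H7 closes to 2.20 Å at the top of the barrier. The twist of one ring against the other of case B goes from about 55° in the starting form to 5° at the top of the barrier and to about 55° in the final form. Where C12 of case B passes C17, H9···H17 closes to 1.89 Å at the top of the barrier. The angle between the two ring planes of case C moves from about 80° through 11° at the top of the barrier to about 80°. Where C21 of case C passes C18, the nearest approach is N20···H18 at 2.06 Å. The potential was fitted to ωB97M-V with def2-TZVPD. Now we turn to the energies and put them beside the drawings. Barriers start from the starting form, as gas-phase electronic energy. We write down a 26.8 kcal/mol barrier for case A and a barrier of 17.7 kcal/mol for case B. We then add a 34.1 kcal/mol barrier for case C. A single starting conformer stands behind each barrier. The end of case A lies at 0.6 kcal/mol against the start, which counts as level. End minus start of case B comes to 0.0 kcal/mol, and the two count as level. One way over the top was located per molecule, and more may exist. End minus start of case C comes to 0.0 kcal/mol, and the two count as level. The barriers rise in the order case B, case A, case C.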